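What the forecaster could see in this case was the pair of structures, the bonds that change and the setting of the calculation; what it could not see was any number from that calculation. The step as drawn is `CC[C:4](C)=[N+:3]=[N-:2].C[C:5]#[C:6]c1cccnc1>>CC[C@:4]1(C)[N:3]=[N:2][C:5](C)=[C:6]1c1cccnc1`. As drawn, from left to right, this step is a 1,3-dipolar cycloaddition of a diazo compound to an alkyne. Partner A is `CC[C:4](C)=[N+:3]=[N-:2]`, which bears N2, N3 and C4, and partner B is `C[C:5]#[C:6]c1cccnc1`, which bears C5 and C6. C4 carries an ethyl and a methyl group, C5 carries a methyl group and C6 carries a pyridyl ring. Two bonds form, C4-C6 and N2-C5, and the product has a ring of five atoms: C4, N3, N2, C5 and C6. In the drawing, C4-N3 drops to a single bond and C6-C5 drops to a double bond.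

The forecaster reasoned that the alkyl groups on C4 would raise the filled frontier orbital of partner A and make C4 strongly nucleophilic. This should lower the barrier. It expected the same groups and the pyridyl ring on C6 to hinder the approach of C4 to C6. The forecaster judged that the pyridyl ring would make partner B a mild acceptor. The methyl group on C5 should raise the barrier slightly. The forecaster thought that partner B would also be reluctant because its substituents must bend out of line. The forecaster concluded that these effects would balance at one definite barrier. The forecaster reasoned that the bond from C4 would be the stronger interaction, so C4-C6 should be slightly shorter than N2-C5. It expected the groups on C4 and C6 to keep C4-C6 from becoming very short. The forecaster pictured a central transition state midway between the separated partners and the ring.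

Now to the calculation, beginning with the energies: the setting, unless another is named: electronic energy, ωB97M-V/def2-TZVP//B3LYP-D3(BJ)/def2-SVP, the gas phase, with a barrier measured from the complex of the two partners. A first figure for the climb is an 8.2 kcal/mol barrier in electronic energy above the separated molecules at B3LYP-D3(BJ)/def2-SVP in the gas phase. The height that concerns this discussion is an 18.0 kcal/mol barrier in electronic energy above the complex of the two partners at ωB97M-V/def2-TZVP//B3LYP-D3(BJ)/def2-SVP in the gas phase. The blind forecast of 18.0 kcal/mol for the barrier in electronic energy above the complex of the two partners at ωB97M-V/def2-TZVP//B3LYP-D3(BJ)/def2-SVP in the gas phase turned out exactly right, which counts as a hit. Between the two ends of the step, the path has a single stage. The step as a whole comes with a -52.7 kcal/mol reaction energy in electronic energy between the minima at the two ends of the path at ωB97M-V/def2-TZVP//B3LYP-D3(BJ)/def2-SVP in the gas phase. Reshaping the partners has its price, and the electronic distortion energy of partner A at B3LYP-D3(BJ)/def2-SVP in the gas phase, 16.2 kcal/mol, is larger than that of partner B, 11.6 kcal/mol. Set beside these costs stands an electronic interaction energy of -19.5 kcal/mol between the two distorted partners at the transition state at B3LYP-D3(BJ)/def2-SVP in the gas phase. On the frontier orbitals, the gap from the HOMO of partner B to the LUMO of partner A at B3LYP-D3(BJ)/def2-SVP, 5.5 eV, is larger than the gap from the HOMO of partner A to the LUMO of partner B at B3LYP-D3(BJ)/def2-SVP, 4.1 eV.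

The geometry comes next. For the new carbon-carbon bond the optimised structures have a C4-C6 distance of 1.51 Å at the product end of the path and a C4-C6 distance of 2.35 Å at the transition state. The forecast of 2.28 Å for C4-C6 turned out 0.07 Å too short, which counts as a hit. For the new bond at nitrogen they have an N2-C5 distance of 1.43 Å at the product end of the path and an N2-C5 distance of 2.20 Å at the transition state. The forecast of 2.36 Å for N2-C5 turned out 0.16 Å too long. The guess that C4-C6 would be slightly shorter than N2-C5 at the transition state does not hold.

Electron counts give the other view of the same structure, and here bond orders are Wiberg bond orders in the IAO basis and charges are IAO charges, at B3LYP-D3(BJ)/def2-SVP. Between the partners, partner A has given up 0.14 e of charge at the transition state. The bonds already present in the partners carry a bond order of 1.30 for C4-N3 at the transition state, a bond order of 2.43 for C6-C5 and a bond order of 2.24 for N3-N2. The two new bonds carry a bond order of 0.25 for C4-C6 and a bond order of 0.29 for N2-C5. How far has the step come at its saddle point? In the calculation, on average the two forming bonds stand at 26% of their change in bond order, with a synchronicity of 0.97 at the transition state. The blind forecast that the transition state would be central does not hold: the transition state is early.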